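The trifluoromethoxy member: `O=[C:8]1[O:5][CH2:3][C@H:4]1OC(F)(F)F>>O=[C:8]=[O:5].FC(F)(F)O[CH:4]=[CH2:3]`. The propyl member: `CCC[C@H:4]1[CH2:3][O:5][C:8]1=O>>CCC[CH:4]=[CH2:3].O=[C:8]=[O:5]`. Read from left to right, both reactions drawn here are of one class: each is a loss of carbon dioxide from a beta-lactone ([2+2] cycloreversion to an alkene).

Same in both: the reactant is a four-membered lactone ring. Going round it, C8 is the carbonyl carbon, O5 the ring oxygen, C3 a methylene, and C4 a stereocentre carrying one hydrogen and the substituent. The bond changes are also shared, so I'll write them once. C4-C8 breaks and C3-O5 breaks. These two bonds lie on opposite sides of the ring, and the molecule comes apart into two fragments. C3-C4 rises to a double bond. O5-C8 rises to a double bond as well. C8 keeps O5 and its carbonyl oxygen, and these three atoms make up carbon dioxide, the same product in both reactions. C3 and C4 make up the alkene, with C3 as the methylene end.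

The one thing that differs is the group on C4. The trifluoromethoxy member has a trifluoromethoxy group there, attached through its oxygen. The propyl member has a straight propyl chain, attached through its end carbon. C4 loses its bond to C8, which puts the group directly on a reacting atom, and the group stays bonded to C4 in the alkene.

For either member a barrier is the height above the reactant at its lowest located minimum; each structure is the one optimised at B3LYP-D3(BJ)/def2-SVP, whatever the level of its energy; which barrier is the lower is said only for gaps over 1.0 kcal/mol; the kind of energy and the medium stay the same throughout: electronic energy, in the gas phase. The trifluoromethoxy member comes to a barrier of 43.1 kcal/mol at B3LYP-D3(BJ)/def2-SVP, the propyl member to one of 40.7 kcal/mol: the propyl member has the lower barrier, by 2.4 kcal/mol. For the trifluoromethoxy member the barrier at ωB97M-V/def2-TZVP is 47.6 kcal/mol, for the propyl member it is 44.6 kcal/mol: the propyl member has the lower barrier, by 3.0 kcal/mol. Going from B3LYP-D3(BJ)/def2-SVP to ωB97M-V/def2-TZVP, the barrier of the trifluoromethoxy member moves by +4.5 kcal/mol, that of the propyl member by +3.9 kcal/mol; the propyl member's barrier less the trifluoromethoxy member's makes a gap of -2.4 kcal/mol before the change and of -3.0 kcal/mol after, a move of 0.6 kcal/mol. Across 196 counted pairs of 106 reactions in this class, the sizes of the moves have these medians: 6.1 kcal/mol for a barrier, 0.8 kcal/mol for a gap; for eight of ten gaps the move is 2.0 kcal/mol or less; where the gap is called at B3LYP-D3(BJ)/def2-SVP, in 151 pairs, the order holds at ωB97M-V/def2-TZVP in 119, turns in 4 and is too close to call in 28; this pair is among those counted. Should a further pair of this class come up, carry the gap over from B3LYP-D3(BJ)/def2-SVP to ωB97M-V/def2-TZVP unchanged and allow 2.0 kcal/mol, which covers eight cases of ten; a single barrier is another matter: its median move, 6.1 kcal/mol, is at least twice the gap's, 0.8 kcal/mol; none of these numbers says how accurate either level is. Worked on this pair: a move of 0.6 kcal/mol, within the allowance of 2.0 kcal/mol; the propyl member has the lower barrier at B3LYP-D3(BJ)/def2-SVP and at ωB97M-V/def2-TZVP alike: the order holds.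

How often such an estimate holds was counted on some computed cases of the class; for further cases it may hold less often.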